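What lies at the reactant end of the path, before any bond has started to change? One molecule, `COC(OC)c1ccc(-[c:7]2[n:3][s:5][c:8](=O)[o:6]2)cc1`. Its heterocycle is a five-membered ring. Reading round that ring, C7 is bonded to N3, N3 to S5, S5 to C8, C8 to O6, and O6 back to C7. C8 also carries an exocyclic carbonyl oxygen.

What does the step make of this molecule? The reaction as drawn is `COC(OC)c1ccc(-[c:7]2[n:3][s:5][c:8](=O)[o:6]2)cc1>>COC(OC)c1ccc([C:7]#[N+:3][S-:5])cc1.O=[C:8]=[O:6]`.

As drawn, from left to right, this step is a loss of carbon dioxide from a 1,3,4-oxathiazol-2-one to a nitrile sulfide.

The two products are `COC(OC)c1ccc(C#[N+][S-])cc1` and `O=C=O`. One molecule goes in and two come out.

Which bonds break? Two of them, C7-O6 and S5-C8. These are the two ring bonds on either side of the pair C8 and O6, and they cut the five-membered ring in two places. One fragment holds C8, O6 and the carbonyl oxygen. The other holds C7, N3 and S5 as an open chain, with the benzene ring still on C7.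

What becomes of the bonds that remain? Inside the small fragment, C8-O6 rises to a double bond, so that C8 ends up with a double bond to each of its two oxygens. In the chain, C7-N3 is drawn as a triple bond. S5 stays bonded to N3 and becomes the terminal atom of the chain. As drawn, N3 has a formal positive charge and S5 a formal negative charge. Nothing new is joined here: every atom pair bonded in the products is already bonded in the reactant.

What do the reacting atoms bear? C7 bears the benzene ring, and this is the only carbon substituent on the five ring atoms. N3, S5 and O6 carry no substituent of any kind, and C8 carries only its carbonyl oxygen. None of the five ring atoms bears a hydrogen. On the benzene ring, the carbon para to C7 carries a dimethoxymethyl group, which is one carbon with a hydrogen and two methoxy groups. That group stands at the far side of the benzene ring from C7, and it passes unchanged into the nitrile sulfide.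

Counted from the minimum at the reactant end of the path, the energies are electronic, at B3LYP-D3(BJ)/def2-SVP in the gas phase; how far a bond has come is measured by the share made of its change in Wiberg bond order from end to end of the path. 33.7 kcal/mol up to the saddle point, +8.4 kcal/mol from end to end of the path. At the saddle point C7-O6 measures 2.05 Å (bond order 0.27) and S5-C8 measures 2.20 Å (bond order 0.52).

62%: so far, on the mean, the two breaking bonds have come at the saddle point; over 44 steps of the class, computed alike, the median is 62%, and the middle eight tenths run from 61% to 63%: this step lies at that median. Halved at the median of their reaction energies, +8.6 kcal/mol, these steps show a median of 62% at the saddle points of the less uphill half and of 62% in the other half: within a point of each other: in this class the two halves do not part; this step is of the less uphill half. Its class beside two others computed alike, in the order of their median reaction energies; each gives that median and the median of how far the bonds have come at the saddle points: a 1,3-dipolar cycloaddition of an azomethine imine to an alkene, 120 steps: -37.5 kcal/mol, 31%; a transfer of two hydrogens from formic acid to an imine, drawn as one step, 37 steps: -17.3 kcal/mol, 50%; this step's class, 44 steps: +8.6 kcal/mol, 62%. Of every 100 steps of this step's class 100 have the bond in C7-O6's place further along at the saddle point, 0 the one in S5-C8's place, and in 0 the two are level or no call can be made; in this step C7-O6 is the further along. Within one point of the median of this step's class: there lie eight of ten or more of its steps, and so much a next step of the class has to allow for. On the same geometries the more reliable ωB97M-V/def2-TZVP gives this step a barrier of 41.3 kcal/mol. ωB97M-V/def2-TZVP also gives this step a reaction energy of +17.3 kcal/mol, though it may overshoot there. At ωB97M-V/def2-TZVP the median reaction energy for this step's class would be about +18 kcal/mol in place of +8.6 kcal/mol.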